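Look first at the groups on the reacting carbons in `CO[c:5]1[cH:2][cH:10][cH:6]c(=O)[o:3]1.CO[C:9]#[CH:7]>>CO[C@@:5]12[CH:2]=[CH:10][C@@H:6](C(=O)[O:3]1)[CH:7]=[C:9]2OC`. The step drawn here, read from left to right, is a Diels-Alder reaction of a 2-pyrone with an alkyne. The ring of `CO[c:5]1[cH:2][cH:10][cH:6]c(=O)[o:3]1` is six-membered and holds one oxygen. C5 carries a methoxy group and is bonded to the ring oxygen O3. C6, at the other end of the carbon chain C5, C2, C10, C6, carries a hydrogen and sits next to the ring carbonyl carbon. In `[CH:7]#[C:9]OC`, C9 carries a methoxy group and C7 carries a hydrogen. Two bonds form, C6-C7 and C5-C9, and C10-C2 rises to a double bond, while C7-C9 drops from a triple to a double bond and C5-C2 and C10-C6 drop to single bonds. In `CO[C:9]1=[CH:7][C@H:6]2[CH:10]=[CH:2][C@:5]1(OC)[O:3]C2=O`, C5 and C6 are the two bridgeheads. The carbonyl carbon and O3 make one bridge, C2 and C10 a second, and C9 and C7 the third.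

From these structures one would expect the ring to be a push-pull system, with the carbonyl pulling density out and the methoxy group on C5 pushing it back. The forecaster reasoned that C7 would be the nucleophilic end of the alkyne and C9 the electrophilic end. It reasoned that C5 and C9 would be a poor electronic pair. The forecaster concluded that C6-C7 should change before C5-C9, with C7 closing onto C6 first. The ring would have to give up its stabilization, and the pairing would be the mismatched one, so the forecaster expected a barrier above that of a well-matched pyrone case. The forecaster judged that the transition state would be central. One event with no intermediate should carry both bonds, and the path should run in a single stage.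

For what comes now, barriers are counted from the complex of the two partners; unless something else is named they are given in electronic energy, in the gas phase, at B3LYP-D3(BJ)/def2-SVP. By bond order is meant the Wiberg bond order in the IAO basis, by charge the IAO charge. On the climb, the contacts to watch are C6-C7 and C5-C9, and at 23% of the stretch of the path in which the bonds change the electronic energy at B3LYP-D3(BJ)/def2-SVP in the gas phase is 23.0 kcal/mol above the complex of the two partners, with C6-C7 at 2.38 Å (bond order 0.16), C5-C9 at 2.41 Å (0.13).

Where does the top of the climb lie? The transition state lies at 39% of the stretch of the path in which the bonds change. The blind forecast that the transition state would be central does not hold: the two forming bonds have made 32% of their change in bond order at the transition state, on average: by that measure (under 40% early, over 60% late) it is early; where it lies on the way, in per cent of the stretch, is another measure.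

How high is that top? The calculation arrives at a barrier in electronic energy above the complex of the two partners at ωB97M-V/def2-TZVP//B3LYP-D3(BJ)/def2-SVP in the gas phase that comes to 28.0 kcal/mol. The path itself stands at a barrier in electronic energy above the complex of the two partners at B3LYP-D3(BJ)/def2-SVP in the gas phase that comes to 26.3 kcal/mol. The blind forecast of 24.0 kcal/mol for the barrier in electronic energy above the complex of the two partners at B3LYP-D3(BJ)/def2-SVP in the gas phase lies 2.3 kcal/mol under the calculated value.

Do the two new bonds change together or one after the other? The blind forecast that C6-C7 would change before C5-C9 along the path does not hold: along the path C6-C7 and C5-C9 change together. C6-C7 is half changed at 50% of the stretch of the path in which the bonds change, and C5-C9 is half changed at 53% of that stretch.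

Beyond the top, the same two contacts are the ones to look at again, and at 49% of the stretch of the path in which the bonds change the electronic energy at B3LYP-D3(BJ)/def2-SVP in the gas phase is 24.5 kcal/mol above the complex of the two partners, with C6-C7 at 2.12 Å (bond order 0.48), C5-C9 at 2.14 Å (0.41). At 49% of that stretch the path is not yet at its end: the energy there lies 57.4 kcal/mol above the minimum at the product end of the path. The calculation closes with a reaction energy of -32.9 kcal/mol in electronic energy between the minima at the two ends of the path at B3LYP-D3(BJ)/def2-SVP in the gas phase. The blind forecast that the path would run in one stage holds: the path has a single stage.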